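Question: what would somebody who sees only the drawn structures forecast for the exo cycloaddition `F[C:1]([CH:6]=[CH2:3])=[CH2:4].C/[CH:5]=[CH:8]/C#N>>C[C@H:5]1[CH2:4][C:1](F)=[CH:6][CH2:3][C@@H:8]1C#N`, and what does the calculation give for the same quantities?

The forecaster could see the two molecules, the product, the list of bonds that change, the exo shape of the approach and the method to be used; it could see no energy, no length and no bond order. To fix the names, partner A is `[CH2:3]=[CH:6][C:1](=[CH2:4])F`, which bears C1, C3, C4 and C6, and partner B is `C/[CH:5]=[CH:8]/C#N`, which bears C5 and C8. Partner A is a chain of four carbon atoms with a fluorine atom on C1, and its two ends are C3 and C4. Partner B has a methyl group on C5 and a cyano group on C8. In the drawing C3-C8 forms and C4-C5 forms, which closes a ring of six carbon atoms in the product. C6-C1 rises to a double bond. C3-C6 drops to a single bond, C1-C4 drops to a single bond, and C8-C5 drops to a single bond.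

The forecaster reasoned that the fluorine atom on C1 would push some electron density toward the neighbouring end, C4. It reasoned that the cyano group would draw density out of the double bond of partner B and would leave C5 as the poorer end. The pair C4 and C5 should therefore interact most strongly, and C4-C5 was expected to be the shorter of the two new contacts at the saddle point. The forecaster thought that the methyl group on C5 would get in the way of C4 and would feed a little density back, so that the two lengths should differ only moderately. The same methyl group was expected to raise the barrier, and the forecaster judged the fluorine atom to be a weak help to partner A. The barrier should then lie somewhat above that of the unsubstituted parent reaction. Both new bonds were expected to be still long at the saddle point, which the forecaster pictured as early.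

Now the calculation, beginning with the geometry. The reacting atoms form a ring of six at the exo saddle point, and the path runs in one stage. The optimised saddle point has C3-C8 measuring 2.42 Å at the transition state. For this contact, the forecast of 2.35 Å for C3-C8 is 0.07 Å shorter than the calculated value and counts as a hit. The other new contact is found with C4-C5 measuring 2.11 Å. The forecast of 2.20 Å for C4-C5 is 0.09 Å longer than the calculated value and counts as a hit.

The next question is how far the bonding has come at that geometry. On definitions, the charges are IAO charges and the bond orders are of Wiberg's kind, in the IAO basis, at B3LYP-D3(BJ)/def2-SVP. By that count C3-C8 has covered 30% of the way to its product bond order at the transition state, while C4-C5 has covered 44% of the way to its product bond order. Over the pair, on average the two forming bonds stand at 37% of their change in bond order. Concerning the position of the saddle point along the path, the blind forecast that the transition state would be early holds: the saddle point is early.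

What remains is the height of the barrier. As a convention, energies are given in electronic energy with zero-point energy at ωB97M-V/def2-TZVP//B3LYP-D3(BJ)/def2-SVP in the gas phase, unless something else is named, and a barrier is counted from the separated molecules. The products lie at a reaction energy of -40.4 kcal/mol in electronic energy with zero-point energy between the separate, relaxed molecules of the two sides at ωB97M-V/def2-TZVP//B3LYP-D3(BJ)/def2-SVP in the gas phase. The climb to the saddle point comes out as a 22.7 kcal/mol barrier in electronic energy with zero-point energy above the separated molecules at ωB97M-V/def2-TZVP//B3LYP-D3(BJ)/def2-SVP in the gas phase. Set against that number, the blind forecast of 24.0 kcal/mol for the barrier in electronic energy with zero-point energy above the separated molecules at ωB97M-V/def2-TZVP//B3LYP-D3(BJ)/def2-SVP in the gas phase lies 1.3 kcal/mol over the calculated value and counts as a hit.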